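The two reactants are `C=CC(=O)OC[CH:3]=[CH2:10]` and `C[C:7](=[O:6])[O:8][OH:2]`. The first carries two carbon-carbon double bonds. One belongs to the acrylate end and is joined directly to the ester carbonyl carbon. The other is the allyl double bond C10-C3, in which C10 is a terminal methylene carbon and C3 bears a single substituent, a methylene group bonded to the ester oxygen. The second reactant is a peracid: C7 bears a methyl group, the carbonyl oxygen O6 and the oxygen O8, and O8 is linked through O2 to the hydrogen H2. The products are `C=CC(=O)OC[C@@H:3]1[CH2:10][O:2]1` and `C[C:7]([OH:6])=[O:8]`. In the step C10-O2 forms and C3-O2 forms, so a three-membered ring of two carbons and one oxygen closes. The peroxide bond O2-O8 breaks, O2-H2 breaks, and H2-O6 forms. The bond C10-C3 drops to a single bond, O8-C7 rises to a double bond, and C7-O6 drops to a single bond.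

From the structures alone, the forecaster reasoned that the oxygen is handed over as an electrophile. It reasoned that the oxygen-bearing methylene group next to the allyl double bond should make that double bond a poorer partner, so that the barrier should come out somewhat raised relative to a plain alkene. The forecaster thought that the peroxide bond should start to stretch as soon as the alkene engages O2. The hydrogen was expected to stay on O2 through the transition state and to cross to O6 only once the ring bonds were largely made. The forecaster concluded that the path, though it passes one transition state, would run in two stages, oxygen transfer and then hydrogen transfer. The transition state was expected to be central between the two ends.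

For what comes next, bond orders are Wiberg bond orders in the IAO basis and charges are IAO charges. As for the energies, barriers are counted from the complex of the two partners; unless something else is named they are given in electronic energy, in the gas phase, at B3LYP-D3(BJ)/def2-SVP. The place to look on the way up is the triangle of O2, C3 and C10, along with the peroxide bond and the hydrogen: 26% into the stretch of the path in which the bonds change, the electronic energy at B3LYP-D3(BJ)/def2-SVP in the gas phase stands at 19.9 kcal/mol above the complex of the two partners; C10-O2 is 2.30 Å long (bond order 0.17), C3-O2 is 2.10 Å long (0.20), H2-O6 is 1.63 Å long (0.14), O2-H2 is 1.01 Å long (0.72), O2-O8 is 1.70 Å long (0.70). Where does the top of the path stand? In the calculation the transition state lies at 43% of the stretch of the path in which the bonds change. The top itself corresponds to a barrier in electronic energy above the complex of the two partners at B3LYP-D3(BJ)/def2-SVP in the gas phase that comes to 22.7 kcal/mol. A single-point energy on the same geometry yields a barrier in electronic energy above the complex of the two partners at ωB97M-V/def2-TZVP//B3LYP-D3(BJ)/def2-SVP in the gas phase that comes to 32.1 kcal/mol. On the height, the blind forecast of 18.0 kcal/mol for the barrier in electronic energy above the complex of the two partners at B3LYP-D3(BJ)/def2-SVP in the gas phase lies 4.7 kcal/mol under the calculated value. The blind forecast that the transition state would be central does not hold: judged by how far the bond changes have come, the transition state is early.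

How far have the individual bonds come at the top? For the peroxide bond and the hydrogen, O2-O8 is further along than O2-H2 at the transition state, and H2-O6 and O2-H2 are about equally far along at the transition state. Beyond the top, the thing to look at is the hydrogen H2 between its two oxygens, next to the ring bonds and the separating oxygens: 75% into the stretch of the path in which the bonds change, the electronic energy at B3LYP-D3(BJ)/def2-SVP in the gas phase stands at 8.2 kcal/mol above the complex of the two partners; C10-O2 is 1.87 Å long (bond order 0.66), C3-O2 is 1.63 Å long (0.74), H2-O6 is 1.37 Å long (0.36), O2-H2 is 1.17 Å long (0.49), O2-O8 is 2.14 Å long (0.14). The midpoints of the individual changes place the events on a common scale. For the peroxide bond, O2-O8 reaches half of its change at 43% of the stretch of the path in which the bonds change; for the hydrogen, O2-H2 reaches half of its change at 78% of that stretch. The two bonds to H2 can be set side by side: along the path H2-O6 and O2-H2 change together. Concerning the sequence, the blind forecast that O2-O8 would change before O2-H2 along the path holds: along the path O2-H2 lags behind O2-O8. As to the shape of the path, the forecast that the path would run in two stages does not hold: the path has a single stage.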